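The first thought on seeing `F[CH2:8]/[CH:3]=[CH:5]\[CH:4]=[CH:1]\c1ccccc1>>F/[CH:8]=[CH:3]/[CH:5]=[CH:4]\[CH2:1]c1ccccc1` is of a hydrogen that has moved from one end of a carbon chain to the other. The step drawn here, read from left to right, is a [1,5]-sigmatropic hydrogen shift.

The drawing settles which atoms are involved. The chain runs C8, C3, C5, C4, C1. In the reactant, C8 is a saturated carbon bearing the fluorine and H8, while C1 is a doubly bonded carbon bearing the phenyl ring. In the product, C8 is a doubly bonded carbon that still bears the fluorine, and C1 is a saturated carbon bearing the former H8 and the ring. H8-C8 breaks and H8-C1 forms. C8-C3 rises to a double bond and C3-C5 drops to a single bond. C5-C4 rises to a double bond and C4-C1 drops to a single bond.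

The forecaster pictured H8 bridging C8 and C1 roughly midway between them, with both partial bonds long. For the energy, it reasoned that the conjugation of the diene with the phenyl ring would be lost once C1 became saturated. The forecaster concluded that the step should be mildly uphill. It argued that fluorine on C8 would weaken the bond being broken and would stabilise partial positive character at that end. The phenyl ring should likewise stabilise partial radical or carbanionic character at C1. The forecaster judged that these two groups would trim the barrier slightly, and that the small uphill energy would add slightly to it. From this balance of small corrections it inferred a single figure for the barrier. The forecaster reasoned that the transition state would be nearly symmetric. A product lying a little above the reactant should make the forming bond to C1 marginally shorter than the breaking bond to C8. The forecaster concluded that the transition state would be central.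

The energies come next. Unless something else is named, an energy here is an electronic energy at ωB97M-V/def2-TZVP on geometries from B3LYP-D3(BJ)/def2-SVP in the gas phase and a barrier is counted from the reactant at its lowest located minimum. For the step as a whole, the calculation gives a 0.8 kcal/mol reaction energy at ωB97M-V/def2-TZVP//B3LYP-D3(BJ)/def2-SVP in the gas phase, in electronic energy, between the reactant and the product, each at its lowest located minimum. How high is the pass between the two ends? The computed answer is a 36.0 kcal/mol barrier at ωB97M-V/def2-TZVP//B3LYP-D3(BJ)/def2-SVP in the gas phase, in electronic energy, above the reactant at its lowest located minimum. The blind forecast of 35.0 kcal/mol for the barrier in electronic energy above the reactant at its lowest located minimum at ωB97M-V/def2-TZVP//B3LYP-D3(BJ)/def2-SVP in the gas phase was 1.0 kcal/mol too low, which counts as a hit.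

Along the route, the path runs in one stage. The saddle point on that route has a single imaginary frequency of 1577i cm-1. Of the stretching of the two forming and breaking bonds in the imaginary mode, H8-C1 makes up 53%.

How long are the two partial bonds there? The breaking bond starts from H8-C8 at 1.10 Å at the reactant end of the path, and the optimised saddle point has H8-C8 at 1.45 Å at the transition state. The forecast of 1.45 Å for H8-C8 was exactly right, which counts as a hit. The forming bond ends at H8-C1 at 1.10 Å at the product end of the path, and the saddle point has H8-C1 at 1.41 Å at the transition state. The forecast of 1.42 Å for H8-C1 was 0.01 Å too long, which counts as a hit. H8-C1 at the transition state, 1.41 Å, is shorter than H8-C8, 1.45 Å.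

The chain between the two termini can be read through its bonds. Bond orders are Wiberg bond orders in the IAO basis and charges are IAO charges, at B3LYP-D3(BJ)/def2-SVP. Next to the fluorine-bearing end, the saddle point carries a C8-C3 bond order of 1.35 at the transition state and a C3-C5 bond order of 1.43. On the phenyl side stand a C5-C4 bond order of 1.49 and a C4-C1 bond order of 1.30.

There remains the migrating hydrogen itself, which the saddle point binds with an H8-C1 bond order of 0.46 and an H8-C8 bond order of 0.44. How far has each of these bonds come? H8-C1 has made 49% of its change in bond order, and H8-C8 has made 53% of its change in bond order. The two forming and breaking bonds have made 51% of their change in bond order on average. The blind forecast that the transition state would be central holds: this is a central transition state.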